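`C[C:4](C)=[CH:5][CH2:9][O:1]O`

How does the hydroperoxy group get from one end of this chain to the other?

Start with what the drawing tells you. On the left, C4 carries two methyl groups and is double-bonded to C5. C5 carries one hydrogen and is joined to the methylene carbon C9, and C9 holds O1, the inner oxygen of the hydroperoxy group. Here is the reaction: `C[C:4](C)=[CH:5][CH2:9][O:1]O>>C[C:4](C)([O:1]O)[CH:5]=[CH2:9]`. On the right, C4 still carries its two methyl groups and now holds O1 as well, and C5 is double-bonded to C9, which has become a methylene end.

Now read the two sides against each other. C4-O1 forms and C9-O1 breaks. C4-C5 drops to a single bond and C9-C5 rises to a double bond. O1 is the atom that both changing carbon-oxygen bonds share, and the outer oxygen stays bonded to O1 on both sides. At the transition state, C4, C5, C9 and O1 form a ring of four atoms.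

The drawing tells you which bonds change; the rest we have to walk through, and for that you need two conventions. Here, energies are given in electronic energy at B3LYP-D3(BJ)/def2-SVP in the gas phase, unless something else is named, and a barrier is counted from the minimum at the reactant end of the path, and the bond orders are of Wiberg's kind, in the IAO basis and the charges are IAO charges. The path has a single stage.

Walk along it with your eye on O1 and its two carbons, C4 and C9. At 25% of the stretch of the path in which the bonds change the electronic energy at B3LYP-D3(BJ)/def2-SVP in the gas phase is 45.2 kcal/mol above the minimum at the reactant end of the path, with C4-O1 at 2.35 Å (bond order 0.18), C9-O1 at 1.92 Å (0.60).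

Where, then, does the transition state lie? The transition state comes at 42% of the stretch of the path in which the bonds change. At that saddle point the calculation has a barrier in electronic energy above the minimum at the reactant end of the path at B3LYP-D3(BJ)/def2-SVP in the gas phase that comes to 49.2 kcal/mol. Right beside it stands a barrier in electronic energy above the minimum at the reactant end of the path at ωB97M-V/def2-TZVP//B3LYP-D3(BJ)/def2-SVP in the gas phase that comes to 55.2 kcal/mol.

How far has the change gone there, counted by bond order? The two forming and breaking bonds have made 46% of their change in bond order at the transition state, on average: by that measure (under 40% early, over 60% late) it is central; where it lies on the way, in per cent of the stretch, is another measure. And which of the two carbon-oxygen bonds has moved on the most at that point? C9-O1 is further along than C4-O1 at the transition state.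

Do C4-O1 and C9-O1 change together, or one after the other? Along the path C9-O1 changes before C4-O1. And where does each of them reach its midpoint? C9-O1 is half changed at 35% of the stretch of the path in which the bonds change, and C4-O1 is half changed at 60% of that stretch.

Stay with C4-O1 and C9-O1 for the next stretch of the path. At 75% of the stretch of the path in which the bonds change the electronic energy at B3LYP-D3(BJ)/def2-SVP in the gas phase is 38.3 kcal/mol above the minimum at the reactant end of the path, with C4-O1 at 1.91 Å (bond order 0.61), C9-O1 at 2.44 Å (0.13). At 75% of that stretch the path is not yet at its end: the energy there lies 39.1 kcal/mol above the minimum at the product end of the path. For the whole step the calculation arrives at a reaction energy in electronic energy between the minima at the two ends of the path at B3LYP-D3(BJ)/def2-SVP in the gas phase that comes to -0.8 kcal/mol.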